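The question is how high the barrier of the step `c1coc(/[CH:6]=[CH:4]/[CH:7]=[CH2:9])c1.O=C[C:1](Br)=[CH2:5]>>O=C[C@@:1]1(Br)[C@H:6](c2ccco2)[CH:4]=[CH:7][CH2:9][CH2:5]1` stands and what its transition state looks like.

The forecaster thought that the two forming bonds would be very unequal. The step drawn here, read from left to right, is a Diels-Alder reaction. Partner A is `[CH2:9]=[CH:7]/[CH:4]=[CH:6]/c1ccco1`, which bears C4, C6, C7 and C9, and partner B is `[CH2:5]=[C:1](Br)C=O`, which bears C1 and C5. C6 carries the furyl group. C1 carries the bromine and the formyl group. C9 and C5 are bare methylene ends. C9-C5 and C6-C1 form, and no bond breaks. C7-C4 rises to a double bond, while C4-C6, C9-C7 and C5-C1 each drop to a single bond. The product holds a new six-membered ring.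

The forecaster reasoned that joining the two substituted ends would be the worst combination. It reasoned that the furyl group would enlarge the frontier-orbital lobe at C9. It also reasoned that the formyl group would enlarge the lobe at C5. Both effects should push the same way. C9-C5 should therefore be the short forming bond, and C6-C1 should be stretched out. The forecaster concluded that the transition state would be early, with one bond so long and the diene barely flattened. The forecaster reasoned that the electronic part of the barrier should be modest, since the furyl group would enrich one partner and the bromine and the formyl group would activate the other. It expected the union of two molecules into one to add an entropic cost on top of that.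

The calculation now takes the same items in turn. It locates a saddle point with a single imaginary frequency of 444i cm-1. The reacting atoms there form a ring of six atoms, and the shape is exo, with the formyl group s-cis to the C5-C1 double bond. The optimised structure has C9-C5 at 2.03 Å at the transition state. The forecast of 2.12 Å for C9-C5 is 0.09 Å longer than the calculated value and counts as a hit. At the substituted ends it has C6-C1 at 2.84 Å. The forecast of 2.78 Å for C6-C1 is 0.06 Å shorter than the calculated value and counts as a hit. For comparison, the finished ring has C9-C5 at 1.53 Å at the product end of the path and C6-C1 at 1.56 Å.

The next matter is how far each bond has come. By bond order is meant the Wiberg bond order in the IAO basis, by charge the IAO charge, at B3LYP-D3(BJ)/def2-SVP. The new bonds carry a bond order of 0.47 for C9-C5 at the transition state and a bond order of 0.12 for C6-C1. Along the old double bonds the saddle point has a bond order of 1.43 for C5-C1, a bond order of 1.49 for C4-C6 and a bond order of 1.42 for C9-C7. On the inner link of the chain it has a bond order of 1.37 for C7-C4. C9-C5 has covered 46% of the way to its product bond order, and C6-C1 has covered 12% of the way to its product bond order. The two forming bonds have made 29% of their change in bond order on average. The blind forecast that the transition state would be early holds: the saddle point is early.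

On the course of the path, the path runs in two stages through a single transition state, with no minimum between them. Along the path C9-C5 changes before C6-C1. In the motion across the saddle point, C9-C5 makes up 93% of the stretching of the two forming bonds in the imaginary mode, and C6-C1 makes up 7% of the stretching of the two forming bonds in the imaginary mode.

The frontier orbitals come next, with the HOMO of partner A at -5.5 eV at B3LYP-D3(BJ)/def2-SVP and the LUMO of partner B at -2.4 eV at B3LYP-D3(BJ)/def2-SVP. The gap from the HOMO of partner A to the LUMO of partner B at B3LYP-D3(BJ)/def2-SVP, 3.1 eV, is smaller than the gap from the HOMO of partner B to the LUMO of partner A at B3LYP-D3(BJ)/def2-SVP, 5.8 eV. Charge moves between the partners as well: partner A has given up 0.18 e of charge at the transition state, and partner B has taken up 0.18 e of charge at the transition state.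

Now the energies. Unless something else is named, an energy here is a free energy (harmonic, 1 M) at ωB97M-V/def2-TZVP on geometries from B3LYP-D3(BJ)/def2-SVP in the gas phase, and a barrier is counted from the separated molecules. The calculation assigns the step a -25.9 kcal/mol reaction energy in free energy (harmonic, 1 M) between the separate, relaxed molecules of the two sides at ωB97M-V/def2-TZVP//B3LYP-D3(BJ)/def2-SVP in the gas phase. The climb to the saddle point comes out as a barrier of 27.4 kcal/mol in free energy (harmonic, 1 M) above the separated molecules at ωB97M-V/def2-TZVP//B3LYP-D3(BJ)/def2-SVP in the gas phase. The blind forecast of 25.5 kcal/mol for the barrier in free energy (harmonic, 1 M) above the separated molecules at ωB97M-V/def2-TZVP//B3LYP-D3(BJ)/def2-SVP in the gas phase lies 1.9 kcal/mol under the calculated value and counts as a hit.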